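Let us put both reactants on the board and read what sits where. The hydroxy member is `C#[C:6][C:4](C)(O)[N:8]=[C:7]=O` and the methyl member is `C#[C:6][C:4](C)(C)[N:8]=[C:7]=O`. In each, C4 is a carbon with four substituents: the ethynyl carbon C6, the isocyanate nitrogen N8, a methyl group, and the group that varies. C7 is the isocyanate carbon, bonded to N8 and to oxygen. Written out, the reaction of the hydroxy member is `C#[C:6][C:4](C)(O)[N:8]=[C:7]=O>>C#[C:6][C:7](=O)/[N:8]=[C:4](\C)O`, and the product of the methyl member is `C#[C:6][C:7](=O)[N:8]=[C:4](C)C`. Between reactant and product, C4-C6 breaks and C7-C6 forms. C4, N8, C7 and C6 make a ring of four atoms at the saddle point. The one group we change sits on C4 itself, an atom that gives up a bond.

What would one say from the structures alone? The forecaster reasoned that C6 would take on negative character as its bond to C4 weakens, and that C4 would be left short of electrons. It reasoned that C7 would accept C6 readily, so the demanding part should be the departure from C4. An oxygen lone pair on C4 was expected to feed the emptying orbital directly, while a methyl group was expected to give much weaker support. The forecaster assumed that the cost of bridging the four atoms would be equal in both members, so the electronic difference should decide.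

Now we need energies, and a convention for them: unless something else is named, an energy here is an electronic energy at B3LYP-D3/TZVP in the gas phase, and a barrier is counted from the reactant as the data set optimised it on its own. The energies are the RGD1 data set's own, at B3LYP-D3/TZVP; the set assigned each saddle point to its reaction with a trained classifier and reports no path followed from any of them at a DFT level; bond orders and charges are ours, at B3LYP-D3(BJ)/def2-SVP on the data set's geometries. On which member comes out where: the blind forecast that the hydroxy member would have the lower barrier holds: the barrier in electronic energy at B3LYP-D3/TZVP in the gas phase (above the reactant as the data set optimised it on its own) for the hydroxy member, 53.0 kcal/mol, is lower than that for the methyl member, 69.5 kcal/mol. For the difference the calculation gives that the barrier in electronic energy at B3LYP-D3/TZVP in the gas phase (above the reactant as the data set optimised it on its own) of the hydroxy member lies 16.5 kcal/mol below that of the methyl member. On the size of that gap: the blind forecast of 6.0 kcal/mol for the gap by which the hydroxy member would lie below the other, both barriers taken in electronic energy at B3LYP-D3/TZVP in the gas phase (above the reactant as the data set optimised it on its own), came out 10.5 kcal/mol too small.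

Next we look at the two saddle points, one bond at a time. The varied group stands on C4. The bond to ask about is C4-C6, and here the two members are about the same in the C4-C6 distance and the share of its change in bond order that C4-C6 has made, all at the transition state. A word on the measure we use: bond orders are Wiberg bond orders in the IAO basis, at B3LYP-D3(BJ)/def2-SVP on the data set's geometries. Then the new bond, where the calculation gives that C7-C6 at the transition state of the methyl member, 1.73 Å, is shorter than that bond at the transition state of the hydroxy member, 1.83 Å. In terms of bond order, the share of its change in bond order that C7-C6 has made at the transition state of the methyl member, 62%, is larger than that at the transition state of the hydroxy member, 49%. We also compare the product sides, and the calculation gives that the reaction energy in electronic energy at B3LYP-D3/TZVP in the gas phase (between the molecules of the two sides, each as the data set optimised it on its own) for the methyl member, 10.0 kcal/mol, is higher than that for the hydroxy member, 2.5 kcal/mol.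

And the C7-C6 distance at the transition state against the barrier?

In this pair the lower barrier in electronic energy at B3LYP-D3/TZVP in the gas phase goes with the longer C7-C6 distance at the transition state.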